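Which groups sit on the reacting atoms? The step as drawn is `COCC(C)(C)[C@:4]1([Cl:3])[N:7]=[N:1]1>>COCC(C)(C)[C:4][Cl:3].[N:7]#[N:1]`. On the left, C4 carries the chlorine atom Cl3 and a quaternary carbon, and that carbon bears two methyl groups and a methoxymethyl group.

As drawn, from left to right, this step is a loss of dinitrogen from a diazirine to a carbene.

What is each molecule? The left side holds one molecule, the diazirine `COCC(C)(C)C1(Cl)N=N1`, with a three-membered ring of one carbon and two nitrogen atoms. The right side holds two molecules: the carbene `COCC(C)(C)[C]Cl` and dinitrogen `N#N`. The ether oxygen of the methoxymethyl group is part of the carbene.

How are the ring atoms joined on the left? Each of N7 and N1 has a single bond to C4 and a double bond to the other nitrogen, and neither nitrogen carries a further group.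

Which bonds are gone on the right? C4-N7 and C4-N1 break in the same step, and the ring opens.

What is new on the right? N7-N1 rises to a triple bond, and these two atoms make up the dinitrogen molecule. No bond joins two atoms that were apart on the left. C4 in the carbene is drawn with no formal charge.

Each reaction energy is the difference between the separate, relaxed molecules of the two sides: what the product side has, less what the reactant side has; the class is one in which one molecule becomes two; geometries, harmonic frequencies and energies are all computed at B3LYP-D3(BJ)/def2-SVP in the gas phase; 298.15 K, every species an ideal gas at 1 atm.

The correction of this step is -14.7 kcal/mol: its reaction energy is 16.3 kcal/mol in electronic energy and 1.6 kcal/mol in free energy.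

The entropy term alone comes to -12.3 kcal/mol: two molecules move and turn freely where one did, and what was vibration is now free motion; the rest of the correction, -2.4 kcal/mol, is zero-point energy and thermal enthalpy.

Class aside, over 8,144 computed steps in which one molecule becomes two, none larger than 24 non-hydrogen atoms, the corrections centre on a median of -15.1 kcal/mol, with four in five between -17.1 kcal/mol and -13.3 kcal/mol; without a class to go by, the estimate is the electronic reaction energy less 15.1 kcal/mol, give or take 2.0 kcal/mol. That margin comes from the steps counted, most of which lose a small molecule, and does not hold for every class: many steps that split a molecule take off about 18 kcal/mol.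

In this class by itself 107 steps are counted: a median correction of -14.3 kcal/mol, with four in five from -14.8 kcal/mol to -12.9 kcal/mol; this step lies inside that range.

The finer rule puts the reaction energy in free energy of a further step of the class at its electronic reaction energy less 14.3 kcal/mol, margin 1.4 kcal/mol (how far that range reaches from its median); such a margin covers the correction alone and says nothing of how accurate either reaction energy is.

On this step, by the count of molecules alone, 16.3 kcal/mol less 15.1 kcal/mol gives 1.2 kcal/mol, 0.4 kcal/mol from the computed 1.6 kcal/mol: inside the count's margin of 2.0 kcal/mol.

The class's rule on this step: 16.3 kcal/mol less 14.3 kcal/mol gives 2.0 kcal/mol, 0.4 kcal/mol from the computed 1.6 kcal/mol, inside the class's margin of 1.4 kcal/mol; here the two rules come equally near. On the same geometries the more reliable ωB97M-V/def2-TZVP gives this step an electronic reaction energy of +10.0 kcal/mol. In free energy that makes -4.7 kcal/mol, which is downhill, not uphill.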